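What can be read off the structures before any number is asked for? The reactant is `CNC(=O)CO`, with labels `O=[C:5](CO)[NH:6][CH3:1]`. The nitrogen N6 carries the methyl carbon C1 on one side and the carbonyl carbon C5 on the other, and it holds one hydrogen of its own. C5 in turn bears the carbonyl oxygen and a hydroxymethyl group. C1 has nothing on it but hydrogens and N6. In the product `[CH2-:1][NH2+:6][C:5](=O)CO` the hydrogen H1 has moved to the neighbouring atom: C1-H1 breaks and N6-H1 forms. As drawn, C1 is left with a negative formal charge and N6 with a positive one. The three reacting atoms C1, H1 and N6 make up a ring of three atoms at the transition state.

What would one expect from this alone? The forecaster reasoned that the orbital on the carbon and the lone pair on the nitrogen would point in poorly matched directions within so small a ring. It thought the lone pair would be a weak acceptor because it is shared with the carbonyl group. The forecaster argued that the methyl carbon would have no group to steady a negative charge, and that the hydroxymethyl group would be too remote to help. With no surrounding medium to support the separated charges, the forecaster expected a costly step whose barrier should lie only somewhat above the reaction energy. The transition state should therefore look much like the product. The forecaster thought the hydrogen would have to be loosened from carbon and swung toward nitrogen before the new contact could shorten. It expected both changes then to finish over a single saddle with no intermediate.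

What has to be fixed before the path can be followed? Two conventions: by bond order is meant the Wiberg bond order in the IAO basis, and the level is B3LYP-D3(BJ)/def2-SVP in the gas phase and the energies are given in electronic energy, unless something else is named; a barrier is counted from the minimum at the reactant end of the path.

Where does H1 stand between its two partners near the reactant end? The calculation finds that at 22% of the stretch of the path in which the bonds change the electronic energy at B3LYP-D3(BJ)/def2-SVP in the gas phase is 81.3 kcal/mol above the minimum at the reactant end of the path, with N6-H1 at 1.43 Å (bond order 0.15), C1-H1 at 1.15 Å (0.78).

The next thing to look at is the same pair of distances at the product end of the stretch. There at 99% of that stretch the energy is 97.8 kcal/mol, with N6-H1 at 1.02 Å (bond order 0.81), C1-H1 at 1.89 Å (0.05).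

Where between these two points is the top? The calculation finds that the transition state comes at 69% of the stretch of the path in which the bonds change. On its position, the blind forecast that the transition state would be late holds: judged by how far the bond changes have come, the transition state is late.

Which of the two bonds changes ahead of the other? For the old bond, C1-H1 reaches half of its change at 46% of the stretch of the path in which the bonds change, and for the new one, N6-H1 reaches half of its change at 48% of that stretch. On the sequence, the blind forecast that C1-H1 would change before N6-H1 along the path stays open: the calculation does not settle it. On the form of the path, the forecast that the path would run in one stage holds: along the path the bonds change in one stage.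

How high is the top? The calculation gives a barrier of 99.8 kcal/mol in electronic energy above the minimum at the reactant end of the path at B3LYP-D3(BJ)/def2-SVP in the gas phase. On the same geometries it gives a barrier of 97.3 kcal/mol in electronic energy above the minimum at the reactant end of the path at ωB97M-V/def2-TZVP//B3LYP-D3(BJ)/def2-SVP in the gas phase. On the height, the blind forecast of 75.0 kcal/mol for the barrier in electronic energy above the minimum at the reactant end of the path at B3LYP-D3(BJ)/def2-SVP in the gas phase came out 24.8 kcal/mol too low.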